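Both reactions start from a six-membered ring of one sulfur atom and five carbon atoms, with two methyl groups on one of the carbons, and both open that ring to a chain. The 3-fluorophenyl member shows the labels: `C[C:9]1(C)[CH:7]=[CH:2][CH:3]=[C:6](c2cccc(F)c2)[S:8]1>>C[C:9](C)=[CH:7]/[CH:2]=[CH:3]\[C:6](c1cccc(F)c1)=[S:8]`. The ethoxy member carries the same labels on the same atoms: `CCO[C:6]1=[CH:3][CH:2]=[CH:7][C:9](C)(C)[S:8]1>>CCO[C:6](/[CH:3]=[CH:2]\[CH:7]=[C:9](C)C)=[S:8]`. S8-C9 breaks. Along the chain the drawn bonds shift: S8-C6, C9-C7 and C2-C3 each rise to a double bond, while C7-C2 and C3-C6 each drop to a single bond.

One thing differs, the group on C6. One member has an ethoxy group there, attached through oxygen; the other has a 3-fluorophenyl group, attached through a ring carbon. C6 holds neither end of the breaking bond, yet it is bonded directly to S8, the atom that loses its bond to C9. How high is the barrier with each group? How far has S8-C9 stretched at each transition state? Where does each step end?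

The energies come next: the level is ωB97M-V/def2-TZVP//B3LYP-D3(BJ)/def2-SVP in the gas phase and the energies are given in electronic energy, unless something else is named; a barrier is counted from the reactant at its lowest located minimum. The calculation finds that from the ethoxy member to the 3-fluorophenyl member the barrier in electronic energy above the reactant at its lowest located minimum at ωB97M-V/def2-TZVP//B3LYP-D3(BJ)/def2-SVP in the gas phase goes up by 7.6 kcal/mol, from 25.4 kcal/mol to 33.0 kcal/mol.

Bond orders enter at the saddle points: the bond orders are of Wiberg's kind, in the IAO basis, at B3LYP-D3(BJ)/def2-SVP. The breaking bond comes up for inspection at once, and the optimised structures show that S8-C9 at the transition state of the 3-fluorophenyl member, 2.63 Å, is longer than that bond at the transition state of the ethoxy member, 2.46 Å. What share of its bond order has that bond given up at this point? In the calculation, the share of its change in bond order that S8-C9 has made at the transition state of the 3-fluorophenyl member, 72%, is larger than that at the transition state of the ethoxy member, 60%. As to the position on the path, the transition state is late in both members.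

Past the saddle point the ring is open, and C6 carries a carbon-sulfur double bond. For these open chains, the reaction energy in electronic energy between the reactant and the product, each at its lowest located minimum at ωB97M-V/def2-TZVP//B3LYP-D3(BJ)/def2-SVP in the gas phase for the ethoxy member, 5.5 kcal/mol, is lower than that for the 3-fluorophenyl member, 20.3 kcal/mol. A second comparison of the barriers comes from the geometry calculation itself: the barrier in electronic energy above the reactant at its lowest located minimum at B3LYP-D3(BJ)/def2-SVP in the gas phase for the ethoxy member, 16.4 kcal/mol, is lower than that for the 3-fluorophenyl member, 25.3 kcal/mol.

Does the S8-C9 distance at the transition state go along with the barrier in this pair?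

In this pair the lower barrier in electronic energy above the reactant at its lowest located minimum at ωB97M-V/def2-TZVP//B3LYP-D3(BJ)/def2-SVP in the gas phase goes with the shorter S8-C9 distance at the transition state.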